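Note to self: start with the groups at the two bridgeheads and right beside them, as drawn in `N#C[C:4]1=[C:10](C#N)[C@:3]2(c3cc(F)cc(F)c3)[CH:5]=[CH:9][C@H:7]1[CH2:2][CH2:8]2>>N#C[c:4]1[c:10](C#N)[c:3](-c2cc(F)cc(F)c2)[cH:5][cH:9][cH:7]1.[CH2:2]=[CH2:8]`. The step drawn here, read from left to right, is a retro-Diels-Alder loss of an alkene from a bicyclooctadiene to an arene.

The left side is one molecule, a bicycle with bridgeheads C3 and C7 and three two-carbon bridges running between them: C10-C4 and C9-C5, each drawn double, and the saturated C2-C8. Any two of the bridges close a six-membered ring, so the bicycle holds three such rings. C3 carries a phenyl ring with two fluorines, both meta to the bond to C3, and has no hydrogen; C7 carries one hydrogen. The cyano groups sit on C10 and C4, so each bridgehead has a cyano-bearing carbon beside it. C5 and C9 each carry a hydrogen, and C2 and C8 are methylene carbons.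

The right side is two molecules: the arene and ethene. Two bonds break, C3-C8 and C7-C2, and each of them joins a bridgehead to a methylene carbon. No bond forms between atoms that were unconnected on the left. Ethene is the old saturated bridge, and C2-C8, drawn single in the bicycle, rises to a double bond. The arene's ring is the one closed by the two alkene bridges. In that ring C3-C10, C3-C5, C4-C7 and C7-C9, drawn single on the left, gain double-bond character, while C10-C4 and C9-C5, drawn double on the left, become ring bonds of the arene.

Geometries, harmonic frequencies and energies are all computed at B3LYP-D3(BJ)/def2-SVP in the gas phase; each reaction energy is the difference between the separate, relaxed molecules of the two sides: what the product side has, less what the reactant side has; the class is one in which one molecule becomes two; 298.15 K, every species an ideal gas at 1 atm. This step has an electronic reaction energy of 0.0 kcal/mol; in free energy it stands at -16.5 kcal/mol: a correction of -16.5 kcal/mol. One molecule ends as two, so vibration has turned into free motion: the entropy term alone comes to -13.6 kcal/mol; beside the entropy term stands -2.9 kcal/mol of zero-point energy and thermal enthalpy. Across all classes, over 8,144 computed steps in which one molecule becomes two (none larger than 24 non-hydrogen atoms), around a median of -15.1 kcal/mol, four in five of the corrections lie from -17.1 kcal/mol to -13.3 kcal/mol; for a step whose class is not counted, that gives: electronic reaction energy less 15.1 kcal/mol, margin 2.0 kcal/mol. That margin comes from the steps counted, most of which lose a small molecule, and does not hold for every class: many steps that split a molecule take off about 18 kcal/mol. Within the class, over 149 counted steps, the correction has its median at -16.5 kcal/mol; -17.0 kcal/mol to -15.8 kcal/mol holds four of five; this step's own correction lies inside that range. The reaction energy in free energy of a further step of this class is estimated by its electronic reaction energy less 16.5 kcal/mol, the margin being 0.7 kcal/mol, as far as that range reaches from the median; both margins are on the correction between the two kinds of energy, neither on the level's own error. Here the rule by the count of molecules yields -15.1 kcal/mol and the calculation -16.5 kcal/mol: a gap of 1.4 kcal/mol, inside that rule's margin of 2.0 kcal/mol. With the class's median, 0.0 kcal/mol less 16.5 kcal/mol, the estimate for this step, -16.5 kcal/mol, meets the computed value to the tenth; here the class's rule comes nearer.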